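The reactant `C[C:9]1(C)[CH2:6][N:5]1[N:8]=O` is a three-membered ring of N5, C6 and C9. C9 carries two methyl groups, C6 is a methylene end, and N5 carries the nitroso group through N8. The step is drawn as `C[C:9]1(C)[CH2:6][N:5]1[N:8]=O>>C[C:9](C)=[CH2:6].O=[N+:8]=[N-:5]`.

The step drawn here, read from left to right, is a cheletropic loss of nitrous oxide from an N-nitrosoaziridine.

The drawing settles which bonds are lost: C9-N5 and C6-N5 break. C9-C6 rises to a double bond, and N5-N8 rises to a double bond. Two questions remain open. How high is the saddle point between the two ends of this step? And how many numbers can be quoted for that one saddle point?

The height needs a convention. What follows is electronic energy at ωB97M-V/def2-TZVP on geometries from B3LYP-D3(BJ)/def2-SVP in the gas phase wherever nothing else is named, with each barrier counted from the reactant at its lowest located minimum. On this footing the calculation finds a barrier in electronic energy above the reactant at its lowest located minimum at ωB97M-V/def2-TZVP//B3LYP-D3(BJ)/def2-SVP in the gas phase that comes to 24.9 kcal/mol.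

What becomes of that figure when the bare electronic energy gives way to other kinds of energy? Zero-point energy is the next kind, and with it the step has a barrier in electronic energy with zero-point energy above the reactant at its lowest located minimum at ωB97M-V/def2-TZVP//B3LYP-D3(BJ)/def2-SVP in the gas phase that comes to 23.0 kcal/mol.

The enthalpy of activation is the heat content of the saddle point minus the heat content of the reactant, both at constant pressure. For this ring the value is a barrier in enthalpy above the reactant at its lowest located minimum at ωB97M-V/def2-TZVP//B3LYP-D3(BJ)/def2-SVP in the gas phase that comes to 23.1 kcal/mol.

Free energy is the next rung, and here the saddle point stands at a barrier in free energy (harmonic, 1 atm) above the reactant at its lowest located minimum at ωB97M-V/def2-TZVP//B3LYP-D3(BJ)/def2-SVP in the gas phase that comes to 22.8 kcal/mol.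

What about the treatment of the low modes? The other treatment yields a barrier in free energy (low modes after Grimme, 1 atm) above the reactant at its lowest located minimum at ωB97M-V/def2-TZVP//B3LYP-D3(BJ)/def2-SVP in the gas phase that comes to 22.8 kcal/mol.

The standard state is the last choice on this ladder. With the low modes so treated, the step comes to a barrier in free energy (low modes after Grimme, 1 M) above the reactant at its lowest located minimum at ωB97M-V/def2-TZVP//B3LYP-D3(BJ)/def2-SVP in the gas phase that comes to 22.8 kcal/mol. The harmonic counterpart is a barrier in free energy (harmonic, 1 M) above the reactant at its lowest located minimum at ωB97M-V/def2-TZVP//B3LYP-D3(BJ)/def2-SVP in the gas phase that comes to 22.8 kcal/mol.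

From where is the barrier counted? The minimum at the reactant end of the path is a starting point of its own. That count leads to a barrier in electronic energy above the minimum at the reactant end of the path at ωB97M-V/def2-TZVP//B3LYP-D3(BJ)/def2-SVP in the gas phase that comes to 24.9 kcal/mol.

Where does the step lead? The ring has gone, and the two products are `C=C(C)C` and `[N-]=[N+]=O`.

The step shows a -25.8 kcal/mol reaction energy in electronic energy between the minima at the two ends of the path at B3LYP-D3(BJ)/def2-SVP in the gas phase.

The step has a -23.2 kcal/mol reaction energy in electronic energy between the minima at the two ends of the path at ωB97M-V/def2-TZVP//B3LYP-D3(BJ)/def2-SVP in the gas phase.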